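`C[BH-:4](C)[N+:8](c1ccc(Cl)cc1)=[CH2:7]>>C[B:4](C)[N:8](c1ccc(Cl)cc1)[CH3:7]`

`CC(=O)OC[N+:8]([BH-:4](C)C)=[CH2:7]>>CC(=O)OC[N:8]([B:4](C)C)[CH3:7]`

As drawn, from left to right, either reaction is a hydride shift from boron to carbon in the Lewis adduct of a borane and an imine.

The single change between the two structures is the group on N8: the 4-chlorophenyl member carries a 4-chlorophenyl group there, the acetoxymethyl member an acetoxymethyl group. In the 4-chlorophenyl member, N8 is bonded directly to a benzene ring with chlorine para to N8. In the acetoxymethyl member, N8 is bonded to a methylene carbon that bears the oxygen of an acetate ester. The rest of the reactant is common to both. B4 carries two methyl groups and H4 and is bonded to N8, with a formal negative charge on B4 and a formal positive charge on N8. N8 is joined to the methylene carbon C7 by a double bond. In both reactions H4 moves from B4 to C7: the H4-C7 bond forms, the B4-H4 bond breaks, and C7-N8 drops to a single bond. The varied group takes part in none of these bonds. It stands on N8, one end of C7-N8, and N8 is the neighbour of both B4 and C7. Each product is neutral: B4 has its two methyl groups and N8 as its three substituents, and C7 is now a methyl group on N8, which keeps the varied group.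

The geometries come from B3LYP-D3(BJ)/def2-SVP for both kinds of energy, the harmonic frequencies from the same level; the numbers compared are barriers at B3LYP-D3(BJ)/def2-SVP in the gas phase; a gap is called only where it is larger than 1.0 kcal/mol; the two barriers have one kind of zero: the reactant at its lowest located minimum; the zero-point-corrected energy is the electronic energy plus the zero-point energy of the harmonic vibrations.

The barriers in electronic energy are 24.9 kcal/mol for the 4-chlorophenyl member and 25.4 kcal/mol for the acetoxymethyl member; at 0.5 kcal/mol apart the two are too close to call.

In the zero-point-corrected energy one finds a barrier of 23.3 kcal/mol for the 4-chlorophenyl member and of 24.4 kcal/mol for the acetoxymethyl member; between the two lies a gap of 1.1 kcal/mol, the 4-chlorophenyl member being the lower.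

From electronic energy to the zero-point-corrected energy the 4-chlorophenyl member's barrier moves by -1.6 kcal/mol and the acetoxymethyl member's by -1.0 kcal/mol; with its sign, as the acetoxymethyl member's barrier less the 4-chlorophenyl member's, the gap reads +0.5 kcal/mol and then +1.1 kcal/mol: a move of 0.6 kcal/mol.

For the 115 pairs counted in this class, which 80 reactions make up, a single barrier moves by a median of 1.3 kcal/mol, the gap of a pair by a median of 0.3 kcal/mol, signs left aside; eight of ten gaps keep within 0.4 kcal/mol; of the 75 pairs whose gap is called in electronic energy, the order is kept in the zero-point-corrected energy by 72, turned round by none and too close to call for 3; this pair is one of those counted.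

With a further pair of the class in view, the gap in electronic energy carries over to the zero-point-corrected energy as it is, within 0.4 kcal/mol in eight cases of ten; a single barrier is another matter: its median move, 1.3 kcal/mol, is at least twice the gap's, 0.3 kcal/mol; what is counted is how the change of the kind of energy carries through a pair, not the error of the harmonic treatment.

Here the gap moves by 0.6 kcal/mol and so lies beyond the 0.4 kcal/mol that eight of ten keep; too close to call in electronic energy, the pair's order is called in the zero-point-corrected energy: the 4-chlorophenyl member has the lower barrier.

How often such an estimate holds was counted on some computed cases of the class; for further cases it may hold less often.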